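What does it take to break this ring apart, and how high is the barrier for the step `C[C:5]1=[C:9](c2cccc(C(F)(F)F)c2)[O:6][C:4](=[O:7])[C:2]1=[O:3]>>C[C:5]([C:9](c1cccc(C(F)(F)F)c1)=[O:6])=[C:2]=[O:3].[C-:4]#[O+:7]`?

Two bonds have to break, O6-C4 and C4-C2, and no bond forms between atoms that were apart in the reactant. Let us see where those two bonds sit. The reactant `C[C:5]1=[C:9](c2cccc(C(F)(F)F)c2)[O:6][C:4](=[O:7])[C:2]1=[O:3]` is a five-membered ring of C2, C5, C9, O6 and C4. C5 carries the methyl group and has a double bond to C9. C9 carries the aryl ring, whose trifluoromethyl group stands meta to the point of attachment, and C9 is also joined to the ring oxygen O6. C4 has a double bond to O7, and its neighbour C2 has a double bond to O3.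

Now take the two bonds away. C4 has lost both of its ring neighbours, and its one remaining partner is O7. These two atoms leave as a separate molecule, carbon monoxide, `[C-:4]#[O+:7]`. As drawn, it has a triple bond between C4 and O7, with a formal negative charge on C4 and a formal positive charge on O7.

What stays behind is an open chain, and each broken end has to be satisfied. O6 now has C9 as its only partner, and O6-C9 rises to a double bond, giving a ketone at C9. C5-C9 drops to a single bond. C2 has lost C4, and C2-C5 rises to a double bond. C5, C2 and O3 now stand in a row joined by double bonds, the unit of a ketene, and the product is `C[C:5](=[C:2]=[O:3])[C:9](=[O:6])c1cccc(C(F)(F)F)c1`. The methyl group stays on C5 and the aryl ring stays on C9.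

So one ring becomes two molecules, a ketene and carbon monoxide. What does this reorganisation cost?

Energies are electronic, at B3LYP-D3(BJ)/def2-SVP; the barrier is counted from the minimum at the reactant end of the path; each number in a solvent rests on single points at the gas-phase geometries and is set against the gas phase; 0.5 kcal/mol or less counts as about the same. For this ring opening the calculation finds a barrier of 35.2 kcal/mol in the gas phase. For acetonitrile, the conductor-like model raises the barrier by 3.0 kcal/mol; SMD raises it by 4.4 kcal/mol. For toluene, the conductor-like model raises the barrier by 1.6 kcal/mol; SMD raises it by 2.8 kcal/mol. Acetonitrile leaves the barrier 1.4 kcal/mol above where toluene leaves it, both in the conductor-like model. By charge is meant the IAO charge. The labelled atoms are the ring atoms C2, C4, C5, C9 and O6 as drawn, along with the carbonyl oxygens O3 and O7; at them O6-C4 and C4-C2 break, while O6-C9, C4-O7, C2-C5 and C5-C9 change their bond orders, and C2-O3, drawn as a double bond on both sides, changes only in its computed order. At the transition state the labelled atoms bear about as much charge, signs aside, as at the reactant end of the path. Take 100 steps computed alike whose labelled atoms bear about as much charge, signs aside, at the transition state: acetonitrile in the conductor-like model lowers the barrier in 46 of them, leaves it about the same in 36 and raises it in 18; this step is among the 18 with the higher barrier; in SMD acetonitrile raises this step's barrier.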